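To get from left to right in `COC[C:6]#[N+:1][S-:9].CS[CH:3]=[CH2:4]>>COC[C:6]1=[N:1][S:9][C@H:3](SC)[CH2:4]1`, you have to make two bonds, C6-C4 and S9-C3. The step drawn here, read from left to right, is a 1,3-dipolar cycloaddition of a nitrile sulfide to an alkene.

So what do you have in front of you? On the left stands the nitrile sulfide. Its core is a chain of three atoms, C6, N1 and S9. C6 is joined to N1 by a triple bond, N1 carries a formal positive charge, and S9, at the end of the chain, carries a formal negative charge. What sits on C6? A methoxymethyl group: a methylene carbon directly on C6, then an ether oxygen, then a methyl group. S9 carries no substituent at all.

The partner is methyl vinyl sulfide. Its double bond joins C3 and C4. C4 is a methylene end with two hydrogens and no other group. C3 has one hydrogen and a methylthio group, attached through its sulfur.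

Now match the ends. Which atom goes to which? The carbon end of the chain, C6, takes the methylene end, C4, and that makes C6-C4. The sulfur end, S9, takes the carbon with the methylthio group, C3, and that makes S9-C3.

What becomes of the bonds already there? Nothing breaks outright. C6-N1 drops from a triple to a double bond, and C4-C3 drops to a single bond. The formal charges on N1 and S9 are gone from the drawn product.

Look at the right-hand side next. There you find a five-membered ring. Walk round it and you pass C6, N1, S9, C3 and C4, and then you are back at C6. The methoxymethyl group stays on C6, which now has its double bond to N1. C4 is a ring methylene. C3 carries its hydrogen and the methylthio group, and it is bonded to S9, so this carbon has two sulfur atoms on it, one in the ring and one outside. C3 is also drawn as a stereocentre, with one configuration given.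

How far a bond has come means the share that it has made of its change in Wiberg bond order between the path's two ends; energies are electronic, at B3LYP-D3(BJ)/def2-SVP, in the gas phase, counted from the complex of the two partners. The step has a barrier of 7.6 kcal/mol and a reaction energy of -38.5 kcal/mol. The saddle point in numbers: C6-C4 2.15 Å (bond order 0.31) and S9-C3 3.09 Å (bond order 0.17). There the two forming bonds have come 25% of their way on the mean; in its class, 410 steps computed alike, the median is 27% and eight of ten lie between 22% and 32%: this step lies inside that span. These steps split at their median reaction energy, -33.6 kcal/mol: the more downhill half has its saddle points at a median of 26%, the other half at 29%: in this class the bonds have come less far at the saddle points of the more downhill steps; this step is of the more downhill half. Three classes, computed alike and ordered by their median reaction energies, each with that median and, behind it, the median of how far the bonds have come at its saddle points: this step's class, 410 steps: -33.6 kcal/mol, 27%; a 1,3-dipolar cycloaddition of an azimine to an alkene, 45 steps: -26.9 kcal/mol, 39%; a retro-Diels-Alder loss of an alkyne from a 7-oxanorbornadiene to a furan, 90 steps: +11.2 kcal/mol, 60%. On a next step of this step's class allow for 5 points to either side of the class's median: eight of ten or more of its steps lie within that; less far the more downhill that next step is. With the geometries unchanged, a better level, ωB97M-V/def2-TZVP, gives this step a barrier of 12.1 kcal/mol and a reaction energy of -47.2 kcal/mol. At ωB97M-V/def2-TZVP the median reaction energy for this step's class would be about -44 kcal/mol in place of -33.6 kcal/mol.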